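`CC[B:1](CC)[CH2:4]/[CH:8]=[CH:5]/OC(F)(F)F>>CC[B:1](CC)[C@@H:5](OC(F)(F)F)[CH:8]=[CH2:4]`

`CC[B:1](CC)[CH2:4]/[CH:8]=[CH:5]/c1ccco1>>CC[B:1](CC)[C@H:5](c1ccco1)[CH:8]=[CH2:4]`

As drawn, from left to right, either reaction is a 1,3-borotropic shift of an allylboron compound.

Boron and its two ethyl groups are the same in both reactions: B1 carries those two groups from start to end. Each starting molecule is a borane with a three-carbon chain on B1. C4 is the methylene carbon bonded to B1, C8 is the next carbon along the chain, and C5 is the other end of the chain, joined to C8 by a double bond. In both reactions the B1-C5 bond forms and the B1-C4 bond breaks. C4-C8 rises to a double bond, and C8-C5 drops to a single bond. The one thing changed from member to member is the group on C5, an atom that gains a bond to boron. In the trifluoromethoxy member, C5 is bonded to an oxygen, and that oxygen bears a carbon with three fluorines. In the 2-furyl member, C5 is bonded to a five-membered ring of four carbons and one oxygen, through the ring carbon next to the ring oxygen. In each product, C5 holds B1, a hydrogen, the changed group and C8, and C4 is the methylene end of a vinyl group.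

A barrier means, for both members, the height above the reactant at its lowest located minimum; which barrier is the lower is said only for gaps over 1.0 kcal/mol; the energies in both media rest on the geometries optimised in the gas phase; electronic energy and the level B3LYP-D3(BJ)/def2-SVP apply to every barrier here.

In the gas phase one finds a barrier of 14.5 kcal/mol for the trifluoromethoxy member and of 15.2 kcal/mol for the 2-furyl member; the gap, 0.7 kcal/mol, is too close to call.

In a conductor-like polarizable continuum model of acetonitrile, the trifluoromethoxy member has a barrier of 14.0 kcal/mol and the 2-furyl member one of 15.4 kcal/mol: the trifluoromethoxy member has the lower barrier, by 1.4 kcal/mol.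

Set against the gas phase, the conductor-like model of acetonitrile moves the trifluoromethoxy member's barrier by -0.5 kcal/mol and the 2-furyl member's by +0.2 kcal/mol; the gap, the 2-furyl member's barrier less the trifluoromethoxy member's, goes from +0.7 kcal/mol to +1.4 kcal/mol: a move of 0.7 kcal/mol.

Over 130 counted pairs, made of 95 reactions of this class, 2.6 kcal/mol is the median size of a barrier's move and 0.3 kcal/mol that of a gap's; eight of ten gaps move by 0.5 kcal/mol or less; the order that is called in the gas phase, in 88 pairs, stands in the conductor-like model of acetonitrile in 82, is turned round in none and is too close to call in 6; the count takes in this pair too.

As for a further pair of this class, the gap in the gas phase stands for the gap in the conductor-like model of acetonitrile, give or take 0.5 kcal/mol in eight cases of ten; the barriers themselves move at least twice as far: 2.6 kcal/mol in the median against 0.3 kcal/mol; these numbers leave aside how near the continuum model comes to the truth.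

Here the gap moves by 0.7 kcal/mol, which is beyond the allowance of 0.5 kcal/mol; the order of the two is too close to call in the gas phase and called in the conductor-like model of acetonitrile, with the trifluoromethoxy member the lower.

How often such an estimate holds was counted on some computed cases of the class; for further cases it may hold less often.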